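Which bonds change, and between which labelled atoms, in the step `C[C:7]1(C)[CH:8]=[C:5](c2cccc([N+](=O)[O-])c2)[CH:6]=[CH:4][S:1]1>>C[C:7](C)=[CH:8]/[C:5](c1cccc([N+](=O)[O-])c1)=[CH:6]\[CH:4]=[S:1]`? Two methyl groups sit on C7, the carbon that holds the bond to S1, and a meta-nitrophenyl group sits on C5, the middle atom of the carbon chain between C7 and C4. As drawn, from left to right, this step is a six-electron ring opening of a 2H-thiopyran, in which the bond from sulfur to the saturated ring carbon breaks, to an open-chain thiocarbonyl compound with a cis middle double bond. The reactant, `C[C:7]1(C)[CH:8]=[C:5](c2cccc([N+](=O)[O-])c2)[CH:6]=[CH:4][S:1]1`, is a six-membered ring of one sulfur atom and five carbon atoms. The product, `C[C:7](C)=[CH:8]/[C:5](=[CH:6]\[CH:4]=[S:1])c1cccc([N+](=O)[O-])c1`, no longer holds that ring: it has a backbone of five carbon atoms with a sulfur atom at its end. S1-C7 breaks, and with it the ring is gone. The drawing joins no two atoms that stood apart in the reactant; the new bonds on the product side are second bonds between atoms that were already neighbours. C8-C5 and C6-C4 are the double bonds of the ring, and each drops to a single bond. S1-C4 rises to a double bond. C4 is then the thiocarbonyl carbon, and S1 is the sulfur at the end of the chain. C7-C8 rises to a double bond, and C7 becomes the doubly bonded carbon at the other end of the backbone. C5-C6 rises to a double bond, and the meta-nitrophenyl group stands on this new double bond, at C5. Both reaction energies are differences between the reactant and the product, each at its lowest located minimum, product side less reactant side; the level is B3LYP-D3(BJ)/def2-SVP in the gas phase, for geometries and harmonic frequencies too; the class is one in which one molecule becomes another. In electronic energy the reaction energy is 15.1 kcal/mol, with zero-point energy 14.1 kcal/mol: this step's correction comes to -1.0 kcal/mol. With the count of molecules unchanged no vibration is won from free motion or lost to it; each vibration holds zero-point energy even at absolute zero, and the correction comes from how stiff the vibrations are on either side. Over all 14,077 computed steps in which one molecule becomes another, whatever their class, none larger than 26 non-hydrogen atoms, the median correction is 0.0 kcal/mol, four in five from -0.9 kcal/mol to +1.8 kcal/mol; a step of an unknown class can go by its electronic reaction energy alone, give or take 1.8 kcal/mol. Set apart as this class, 290 counted steps show a median correction of -1.0 kcal/mol, with -1.2 kcal/mol to -0.8 kcal/mol for four in five; this step's own correction lies inside that range. On a further step of the class the estimate of the reaction energy with zero-point energy is its electronic reaction energy less 1.0 kcal/mol, give or take 0.2 kcal/mol, that range's farthest reach from its median; a margin here is on the correction alone, not on the reaction energy's own accuracy. Here the rule by the count of molecules leaves 15.1 kcal/mol as it stands, and the calculation gives 14.1 kcal/mol: a gap of 1.0 kcal/mol, inside that rule's margin of 1.8 kcal/mol. With the class's median, 15.1 kcal/mol less 1.0 kcal/mol, the estimate for this step, 14.1 kcal/mol, meets the computed value to the tenth; of the two the class's rule lands nearer.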